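Which bonds change in the step `[H]/[N:1]=[C:4](\N)C(N)[CH:7]([CH:3]=C)[NH2:8]>>[H]/[N:8]=[CH:7]/C(N)[C:4](N)([NH2:1])[CH:3]=C`, and how high is its barrier?

C4 bears a double bond to N1, which carries one hydrogen, and an amino group. C7 bears the amino group N8, the vinyl group that begins at C3, and one hydrogen. The carbon between C4 and C7 bears an amino group and one hydrogen.

Sorted by what happens to the bonds, this step stands with steps that start from one molecule, from two public data sets, recomputed at one level, in which likewise a carbon-carbon bond forms, a hydrogen-nitrogen bond forms, a carbon-carbon bond breaks, a hydrogen-nitrogen bond breaks, a carbon-nitrogen single bond becomes a double bond and a carbon-nitrogen double bond becomes a single bond. Membership goes by the changing bonds and by which of them share an atom, not by what else the molecule bears; the largest member has 10 non-hydrogen atoms.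

The reactant is a single open-chain molecule, and H8 is one of the two hydrogens on N8. C7-C3 breaks and C4-C3 forms, so the vinyl group passes from C7 to C4 across the carbon between them. In the same step, N8-H8 breaks and N1-H8 forms, so H8 passes from N8 to N1. C7-N8 rises to a double bond and C4-N1 drops to a single bond. At the saddle point the reacting atoms C4, C3, C7, N8, H8 and N1 form a ring of six atoms. In the product, C4 bears the vinyl group and two amino groups, one of them N1 with the former H8 on it. C7 now bears a double bond to N8, which keeps one hydrogen.

In this class one molecule passes through the saddle point; its barriers here are measured from the minimum at the reactant end of the path, at B3LYP-D3(BJ)/def2-SVP, on that level's own geometries and harmonic frequencies, the gas ideal at 1 atm, 298.15 K. To the electronic barrier are added the changes in zero-point energy and thermal enthalpy and the entropy term, which is minus the temperature times the change in entropy. The electronic barrier of this step, 64.2 kcal/mol, becomes 62.3 kcal/mol in free energy: the correction amounts to -1.9 kcal/mol. Over 39 counted steps of the class: a median correction of -3.1 kcal/mol, -4.5 kcal/mol to -2.0 kcal/mol for four in five; this step's correction lies over that range. On a further step of the class take 3.1 kcal/mol off the electronic barrier and keep a margin of 1.4 kcal/mol: that held in at least four of five counted steps. For this step the median correction gives 61.1 kcal/mol, the computed barrier 62.3 kcal/mol: a gap of 1.2 kcal/mol, inside the margin; the margin is the longer of that range's two sides from the median, so a step beyond the end nearer the median can still lie inside it.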